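As drawn, `Fc1ccccc1[C:9]#[N+:2][S-:6].c1cc([C:3]#[CH:7])co1>>Fc1ccccc1-[c:9]1[n:2][s:6][cH:7][c:3]1-c1ccoc1` places an ortho-fluorophenyl ring on C9 and a furan ring on C3. The step drawn here, read from left to right, is a 1,3-dipolar cycloaddition of a nitrile sulfide to an alkyne.

In the nitrile sulfide, the reacting atoms run in a chain from C9 through N2 to S6. C9 is triply bonded to N2 and bears the aryl ring. N2 carries the formal positive charge and has no substituent. S6, at the end of the chain, carries the formal negative charge and bears no further group. The fluorine stands on the ring carbon adjacent to the one that bears C9, and it is attached to no reacting atom.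

The alkyne is a terminal one. C3 and C7 are joined by a triple bond, C7 bears a hydrogen, and C3 bears the furan ring. That ring is attached through a carbon separated from the ring oxygen by one ring carbon.

Two bonds form between the molecules. C9-C3 forms between the carbon end of the nitrile sulfide and the alkyne carbon that bears the furan ring. S6-C7 forms between the sulfur end and the alkyne carbon that bears the hydrogen. C9-N2 and C3-C7 are drawn as triple bonds on the left and as ring bonds on the right.

The product is a neutral five-membered isothiazole ring. In it, C9 and C3 are adjacent ring carbons that bear the ortho-fluorophenyl and furan rings, and C7, now bonded to S6, keeps its hydrogen.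

Barriers from the separated molecules, in electronic energy, in the gas phase, on geometries optimised at B3LYP-D3(BJ)/def2-SVP. This step's barrier is 12.5 kcal/mol at M06-2X/def2-TZVP and 10.1 kcal/mol at ωB97M-V/def2-TZVP: it moves by -2.4 kcal/mol. The 298 steps of its class computed alike show -1.8 kcal/mol in the median for that change, eight of ten between -2.5 kcal/mol and -1.2 kcal/mol: this step lies inside that span. For a next step of this class computed alike: add the class's median to the barrier at M06-2X/def2-TZVP and allow for 0.7 kcal/mol: so near the sum came to the barrier at ωB97M-V/def2-TZVP in eight of ten or more of these steps. For this step too the sum came within the allowance: 10.7 kcal/mol, 0.6 kcal/mol from its barrier at ωB97M-V/def2-TZVP.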